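`C[Se@:9](=[O:2])[CH2:6][CH2:7]c1ccccc1F`

H7-O2 forms, H7-C7 breaks and C6-Se9 breaks in this reaction: `C[Se@:9](=[O:2])[CH2:6][CH2:7]c1ccccc1F>>C[Se:9][OH:2].Fc1ccccc1[CH:7]=[CH2:6]`. As drawn, from left to right, this step is a selenoxide syn elimination.

What is the starting molecule? It is `C[Se@:9](=[O:2])[CH2:6][CH2:7]c1ccccc1F`. Se9 carries a methyl group, the doubly bonded O2 and the methylene carbon C6, and it is drawn as a stereocentre. C6 is joined to C7, another methylene carbon, and C7 carries H7 and a benzene ring. That ring holds a fluorine on the carbon next to the one attached to C7.

Where does H7 go? It passes from carbon to oxygen: H7-C7 breaks and H7-O2 forms. O2 is the oxygen on selenium, and H7 stands on the carbon next to C6.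

What happens to the carbon chain and to selenium? C6-Se9 breaks, which parts the chain from selenium. C7-C6 rises to a double bond, and Se9-O2 drops to a single bond.

Which atoms make up the ring at the saddle point? Se9, O2, H7, C7 and C6 form a ring of five atoms. The methyl group on Se9 and the fluorinated ring on C7 stand outside it.

What comes out? Two molecules, `C[Se:9][OH:2]` and `Fc1ccccc1[CH:7]=[CH2:6]`. In the selenium product, Se9 bears the methyl group and O2, and O2 bears the former H7. In the alkene, C7 bears the fluorinated ring and one hydrogen, and C6 bears two hydrogens.

On geometries from B3LYP-D3(BJ)/def2-SVP throughout: electronic energies in the gas phase, with barriers from the reactant at its lowest located minimum. From M06-2X/def2-TZVP to ωB97M-V/def2-TZVP this step's barrier goes from 24.0 kcal/mol to 25.0 kcal/mol: by +1.0 kcal/mol. Among the 35 steps of its class computed alike the median move is +0.9 kcal/mol; between +0.4 kcal/mol and +1.1 kcal/mol lie eight of ten: this step lies inside that span. A next step of this class computed alike: its barrier at M06-2X/def2-TZVP plus the class's median, give or take 0.5 kcal/mol, is what to expect at ωB97M-V/def2-TZVP: it held in eight of ten or more of these steps. On this step itself 24.0 kcal/mol with the median added gives 24.9 kcal/mol, 0.1 kcal/mol from the 25.0 kcal/mol at ωB97M-V/def2-TZVP: within that allowance; without the median added the miss is 1.0 kcal/mol; this step is itself among the 35 steps counted.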